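`O=[N+]([O-])c1ccc([C:8]2=[CH:10][C@H:4]3[O:2][C:5](=O)[C@:3]2(F)[CH:11]=[CH:6]3)cc1`

How does this bridged lactone give up carbon dioxide, and how high is the climb on the way?

The bonds that have to break are C3-C5 and C4-O2, in the step `O=[N+]([O-])c1ccc([C:8]2=[CH:10][C@H:4]3[O:2][C:5](=O)[C@:3]2(F)[CH:11]=[CH:6]3)cc1>>O=[C:5]=[O:2].O=[N+]([O-])c1ccc(-[c:8]2[c:3](F)[cH:11][cH:6][cH:4][cH:10]2)cc1`. Two bonds break, and no bond between atoms that start apart has to be made. Let us read the reactant slowly, atom by atom. C3 is a ring carbon that carries the fluorine and is joined to C5, C8 and C11. C5 is the carbonyl carbon, and through O2 it reaches C4, so a two-atom bridge of C5 and O2 spans C3 and C4. The remaining carbons form a six-membered ring, C3, C8, C10, C4, C6 and C11, with drawn double bonds C8-C10 and C11-C6. C8 carries the phenyl ring with its nitro group. Cut C3-C5 and C4-O2 and the bridge leaves as one molecule: O2-C5 rises to a double bond, and carbon dioxide departs. The six-membered ring stays behind as a benzene ring, with fluorine on C3 and the nitrophenyl ring on the neighbouring C8.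

The step drawn here, read from left to right, is a retro-Diels-Alder loss of carbon dioxide from the bicyclic adduct of a 2-pyrone and an alkyne.

Two matters of bookkeeping come next. Unless something else is named, an energy here is an electronic energy at B3LYP-D3(BJ)/def2-SVP in the gas phase, and a barrier is counted from the minimum at the reactant end of the path. Bond orders are Wiberg bond orders in the IAO basis.

Now follow the reaction along its path, keeping an eye on C3-C5 and C4-O2. At 3% of the stretch of the path in which the bonds change the electronic energy at B3LYP-D3(BJ)/def2-SVP in the gas phase is 3.8 kcal/mol above the minimum at the reactant end of the path, with C3-C5 at 1.59 Å (bond order 0.83), C4-O2 at 1.59 Å (0.80).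

Where does the transition state lie? The transition state comes at 35% of the stretch of the path in which the bonds change.

How high is the climb to it? The calculation puts the climb at a barrier of 13.5 kcal/mol in electronic energy above the minimum at the reactant end of the path at B3LYP-D3(BJ)/def2-SVP in the gas phase. Beside it stands a barrier of 18.4 kcal/mol in electronic energy above the minimum at the reactant end of the path at ωB97M-V/def2-TZVP//B3LYP-D3(BJ)/def2-SVP in the gas phase.

And how far have the bond changes come at that saddle point? Judged by how far the bond changes have come at the transition state, 39% on average (under 40% early, over 60% late), the transition state is early; the per cent of the stretch says where it lies on the way, which is another measure.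

Return to C3-C5 and C4-O2, now at the transition state. At 35% of the stretch of the path in which the bonds change the electronic energy at B3LYP-D3(BJ)/def2-SVP in the gas phase is 13.5 kcal/mol above the minimum at the reactant end of the path, with C3-C5 at 1.77 Å (bond order 0.61), C4-O2 at 1.90 Å (0.46).

At 35% of that stretch the path is not yet at its end: the energy there lies 70.3 kcal/mol above the minimum at the product end of the path. Over the whole step, the calculation finds a reaction energy in electronic energy between the minima at the two ends of the path at B3LYP-D3(BJ)/def2-SVP in the gas phase that comes to -56.8 kcal/mol.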